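The question is which bonds change in `Fc1cc(F)cc(C2([S@@H+:1][SiH2-:7])CC2)c1>>Fc1cc(F)cc(C2([S:1][SiH3:7])CC2)c1`, where along the path the transition state lies, and how high the barrier is.

On the left, S1 is bonded to three atoms, namely H1, Si7 and a carbon of a cyclopropane ring, and it carries a formal positive charge. Si7 is bonded to S1, carries two hydrogen atoms besides and bears a formal negative charge. The ring carbon bonded to S1 also bears a phenyl ring with two fluorine atoms, each meta to the point of attachment. On the right, the former H1 stands on Si7, which now carries three hydrogen atoms, S1 is bonded to Si7 and the ring carbon alone, and no formal charge is drawn. The step drawn here, read from left to right, is a shift of a hydrogen from sulfur to silicon in the Lewis adduct of a silylene with a single thiol molecule, the second half of the insertion into the S-H bond, computed in the gas phase.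

Reading the two sides against each other, Si7-H1 forms and S1-H1 breaks. The cyclopropane ring and the phenyl ring are drawn alike on both sides, and the atoms that react are S1, H1 and Si7.

The level is B3LYP-D3(BJ)/def2-SVP in the gas phase, the energies are given in electronic energy and a barrier is counted from the minimum at the reactant end of the path, unless something else is named. By bond order is meant the Wiberg bond order in the IAO basis.

Take H1 and its distances to Si7 and to S1. The point at 1% of the stretch of the path in which the bonds change has an electronic energy at B3LYP-D3(BJ)/def2-SVP in the gas phase of 9.2 kcal/mol above the minimum at the reactant end of the path, with 2.34 Å for Si7-H1 (bond order 0.05), 1.37 Å for S1-H1 (0.92).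

The two bonds to read again are Si7-H1 and S1-H1. The point at 50% of that stretch has an energy of 12.4 kcal/mol, with 1.76 Å for Si7-H1 (bond order 0.39), 1.51 Å for S1-H1 (0.58).

At 50% of that stretch the path is not yet at its end: the energy there lies 59.4 kcal/mol above the minimum at the product end of the path. The step as a whole has a -47.0 kcal/mol reaction energy at B3LYP-D3(BJ)/def2-SVP in the gas phase, in electronic energy, between the minima at the two ends of the path.

Where does the transition state lie? 60% of the stretch of the path in which the bonds change lies before the transition state.

And how far have the bonds changed at that saddle point? At the transition state the two forming and breaking bonds stand, on average, at 56% of their change in bond order; under 40% counts as early and over 60% as late, so it is central; the per cent of the stretch measures something else, the place on the way.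

For the course of the whole step, along the path the bonds change in one stage.

How high is the barrier for moving H1 from S1 to Si7? The calculation gives a 12.7 kcal/mol barrier at B3LYP-D3(BJ)/def2-SVP in the gas phase, in electronic energy, above the minimum at the reactant end of the path. Beside it stands a 16.9 kcal/mol barrier at ωB97M-V/def2-TZVP//B3LYP-D3(BJ)/def2-SVP in the gas phase, in electronic energy, above the minimum at the reactant end of the path.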